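In `C[C:1](C#N)=[N+:3]=[N-:9].CN(C)C(=O)[C:6]#[N:8]>>CN(C)C(=O)[C:6]1=[N:8][N:9]=[N:3][C@@:1]1(C)C#N`, C1-C6 and N9-N8 are the two bonds that have to form. As drawn, from left to right, this step is a 1,3-dipolar cycloaddition of a diazo compound to a cyano group. Partner A is `C[C:1](C#N)=[N+:3]=[N-:9]`, which bears C1, N3 and N9, and partner B is `CN(C)C(=O)[C:6]#[N:8]`, which bears C6 and N8. C1-N3 drops to a single bond. C6-N8 is drawn triple in partner B and double in the product. N3-N9 is drawn double on both sides. No bond has to break outright. The product holds a ring of five atoms, running C1, N3, N9, N8 and C6. C1 also bears a methyl group and a cyano group, and C6 bears the dimethylamide carbonyl group.

What has to be known next? Do the two new bonds close along one path, or is there an intermediate to look for? The path has a single stage. That path crosses a saddle point with a single imaginary frequency of 481i cm-1. How close have the reacting atoms come there? The optimised structure has C1-C6 at 1.98 Å and N9-N8 at 2.19 Å at the transition state. For comparison, the finished ring has C1-C6 measuring 1.52 Å at the product end of the path and N9-N8 measuring 1.47 Å.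

A length alone says little to a sceptic, so how far has each bond changed? By bond order is meant the Wiberg bond order in the IAO basis, by charge the IAO charge, at B3LYP-D3(BJ)/def2-SVP. At the saddle point the new bonds stand at C1-C6 with a bond order of 0.43 at the transition state and N9-N8 with a bond order of 0.32. The bonds already present carry C1-N3 with a bond order of 1.10, C6-N8 with a bond order of 2.43 and N3-N9 with a bond order of 2.36. What fraction of the change is that? C1-C6 stands at 46% of its change in bond order, and N9-N8 stands at 32% of its change in bond order. Where, then, does the saddle point lie between reactants and product? The two forming bonds have made 39% of their change in bond order on average, and this is an early transition state.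

Does charge move, and which partner gives it? Partner A has given up 0.15 e of charge at the transition state, and partner B has taken up 0.15 e of charge at the transition state. The atom to check is C1, which carries -0.11 e on C1 at the reactant end of the path and then 0.01 e on C1 at the transition state.

How high is the climb, then? Here the level is ωB97M-V/def2-TZVP//B3LYP-D3(BJ)/def2-SVP in the gas phase, energies are told in electronic energy with zero-point energy and a barrier is measured from the complex of the two partners, save where something else is named. The calculation gives a 25.9 kcal/mol barrier at ωB97M-V/def2-TZVP//B3LYP-D3(BJ)/def2-SVP in the gas phase, in electronic energy with zero-point energy, above the complex of the two partners. What does it cost to bend each partner into shape, and what do the distorted partners pay back? The 25.9 kcal/mol of electronic energy to distort partner A, the 12.0 kcal/mol of electronic energy to distort partner B and the electronic interaction energy of -24.1 kcal/mol between them add up to the barrier of 13.8 kcal/mol in electronic energy above the separated molecules at B3LYP-D3(BJ)/def2-SVP in the gas phase. Where does the step end? In the calculation, it ends with a -0.7 kcal/mol reaction energy at ωB97M-V/def2-TZVP//B3LYP-D3(BJ)/def2-SVP in the gas phase, in electronic energy with zero-point energy, between the minima at the two ends of the path.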